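`N#C[C:4]#[N+:1][O-:5].O=C1C=CC(=O)[CH:9]=[C:2]1Br`
`N#C[C:4]#[N+:1][O-:5].O=C1C=C(Br)C(=O)[CH:10]=[CH:7]1`

The dipole `N#C[C:4]#[N+:1][O-:5]` carries a cyano group on its carbon end, C4, and ends in oxygen at O5, with N1 between them. Its partner `O=C1C=CC(=O)C(Br)=C1` is a six-membered ring with two carbonyl groups and two ring carbon-carbon double bonds. One of these double bonds joins C2, which bears the bromine, to C9, which bears a hydrogen, as `O=C1C=CC(=O)[CH:9]=[C:2]1Br` labels it. The other joins C7 and C10, each bearing a hydrogen, as `O=C1C=C(Br)C(=O)[CH:10]=[CH:7]1` labels it. All four of these alkene carbons sit next to a carbonyl carbon.

The dipole can add across either double bond in either orientation. That gives four paths from the same pair of molecules. On path 3, C4-C2 and O5-C9 form, giving `N#C[C:4]1=[N:1][O:5][C@H:9]2C(=O)C=CC(=O)[C@@:2]12Br`. On path 1, C4-C7 and O5-C10 form, giving `N#C[C:4]1=[N:1][O:5][C@H:10]2C(=O)C(Br)=CC(=O)[C@@H:7]12`. Path 2 exchanges the ends on that same double bond: C4-C10 and O5-C7 form, giving `N#C[C:4]1=[N:1][O:5][C@H:7]2C(=O)C=C(Br)C(=O)[C@@H:10]12`. Path 4 does likewise on the brominated double bond: C4-C9 and O5-C2 form, giving `N#CC1=NO[C@]2(Br)C(=O)C=CC(=O)[C@H]12`. In every path the reacting atoms form a ring of five atoms at the transition state.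

From these structures the forecaster expected that C4 would bond to the more electrophilic carbon of an alkene. The forecaster reasoned that the alkene bearing only hydrogens should react more easily than the brominated one. The forecaster thought that C7 would be the more electrophilic of its two carbons, and that path 1 would lie below path 2. The forecaster judged that placing C4 on the bromine-bearing C2 would be the worst option, since it would build a quaternary centre. Path 4 should avoid that but should still feel the bromine near the forming ring. The forecaster expected that path 1 would have the lowest barrier, with path 2 next, path 4 third and path 3 highest.

Unless something else is named, an energy here is an electronic energy at ωB97M-V/def2-TZVP on geometries from B3LYP-D3(BJ)/def2-SVP in the gas phase, and a barrier is counted from the separated molecules. The blind forecast that the barriers would rise in the order path 1, path 2, path 4 and path 3 holds as far as the calculation tells them apart: in rising order of the barrier in electronic energy above the separated molecules at ωB97M-V/def2-TZVP//B3LYP-D3(BJ)/def2-SVP in the gas phase: path 1, 12.8 kcal/mol, and path 2, 12.9 kcal/mol, and path 4, 13.4 kcal/mol, about the same; path 3, 15.5 kcal/mol.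

Across the hydrogen-bearing double bond, the barrier in electronic energy above the separated molecules at ωB97M-V/def2-TZVP//B3LYP-D3(BJ)/def2-SVP in the gas phase of path 2 and that of path 1 lie 0.1 kcal/mol apart, which counts as about the same. Path 1 and path 2 lie too close to name a winner. The brominated double bond offers two further comparisons. The barrier in electronic energy above the separated molecules at ωB97M-V/def2-TZVP//B3LYP-D3(BJ)/def2-SVP in the gas phase of path 4 and that of path 1 lie 0.6 kcal/mol apart, which counts as about the same. The barrier in electronic energy above the separated molecules at ωB97M-V/def2-TZVP//B3LYP-D3(BJ)/def2-SVP in the gas phase of path 3 lies 2.7 kcal/mol above that of path 1.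

What separates the four saddle points can be approached through the two forming bonds of each. Bond orders are Wiberg bond orders in the IAO basis, at B3LYP-D3(BJ)/def2-SVP. The transition state is early in all four paths. With C4 going to the bromine-bearing carbon, C4-C2 stands at 33% of its change in bond order at the transition state of path 3, and O5-C9 stands at 28% of its change in bond order. The two forming bonds have made 30% of their change in bond order on average. With C4 going to C7, C4-C7 stands at 32% of its change in bond order at the transition state of path 1, and O5-C10 stands at 24% of its change in bond order. The two forming bonds have made 28% of their change in bond order on average. The reversed orientation on that double bond reads as follows in its own bonds: C4-C10 stands at 32% of its change in bond order at the transition state of path 2, and O5-C7 stands at 25% of its change in bond order. The two forming bonds have made 28% of their change in bond order on average. Where oxygen meets the bromine-bearing carbon, C4-C9 stands at 34% of its change in bond order at the transition state of path 4, and O5-C2 stands at 19% of its change in bond order. The two forming bonds have made 27% of their change in bond order on average. C4-C9 is further along than O5-C2 at the transition state of path 4.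

The balance between the two forming bonds can be set side by side for all four paths: in rising order of the synchronicity at the transition state: path 4, 0.71; path 1, 0.86, and path 2, 0.88, and path 3, 0.91, about the same.

Each path ends in its own bicyclic product. For the four products, in rising order of the reaction energy in electronic energy between the separate, relaxed molecules of the two sides at ωB97M-V/def2-TZVP//B3LYP-D3(BJ)/def2-SVP in the gas phase: path 4, -41.3 kcal/mol, and path 1, -40.8 kcal/mol, and path 2, -40.4 kcal/mol, about the same; path 3, -37.6 kcal/mol.

One further set of barriers remains, taken from the calculation that supplied the geometries. Path 3 has a 12.4 kcal/mol barrier in electronic energy above the separated molecules at B3LYP-D3(BJ)/def2-SVP in the gas phase on path 3. Path 1 has a 9.4 kcal/mol barrier in electronic energy above the separated molecules at B3LYP-D3(BJ)/def2-SVP in the gas phase on path 1. Path 2 shows a 9.5 kcal/mol barrier in electronic energy above the separated molecules at B3LYP-D3(BJ)/def2-SVP in the gas phase on path 2. Path 4 comes to a 9.8 kcal/mol barrier in electronic energy above the separated molecules at B3LYP-D3(BJ)/def2-SVP in the gas phase on path 4.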